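`N#Cc1cccc([C:6]#[N+:9][CH2-:3])c1.FC(F)(F)[C:5]#[N:4]`

One position varies in this series, the group on C5, and four groups are tried there: trifluoromethyl, propyl, 3,5-difluorophenyl and oxazol-2-yl. What has to be known before any number can mean anything? The reaction itself, drawn here for the trifluoromethyl member: `N#Cc1cccc([C:6]#[N+:9][CH2-:3])c1.FC(F)(F)[C:5]#[N:4]>>N#Cc1cccc([C:6]2=[N:9][CH2:3][N:4]=[C:5]2C(F)(F)F)c1`.

The molecule `[CH2-:3][N+:9]#[C:6]c1cccc(C#N)c1` is the same in all four members. Its benzene ring carries a cyano group and C6, C6 is triply bonded to N9, and N9, formally positive, bears the formally negative methylene end C3. The second molecule changes: `[N:4]#[C:5]C(F)(F)F`, `CCC[C:5]#[N:4]`, `[N:4]#[C:5]c1cc(F)cc(F)c1` and `[N:4]#[C:5]c1ncco1`. In each of these, C5 is triply bonded to N4 and carries the group that varies.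

Two bonds form, C6-C5 and C3-N4, and none breaks as drawn. Each product holds a new five-membered ring with two nitrogens in it. The varied group hangs directly on a reacting atom. C5 is bonded to N4, and N4 takes up the new bond to C3.

As drawn, the members fall into two pairs. Trifluoromethyl and propyl join C5 through a carbon outside any ring, while 3,5-difluorophenyl and oxazol-2-yl join it through a ring carbon. A second division cuts across this one: fluorine stands in the trifluoromethyl and 3,5-difluorophenyl groups. Does either division show in the barriers?

How high is each barrier? The terms come before the heights: unless something else is named, an energy here is an electronic energy at ωB97M-V/def2-TZVP on geometries from B3LYP-D3(BJ)/def2-SVP in the gas phase and a barrier is counted from the separated molecules. In rising order of the barrier in electronic energy above the separated molecules at ωB97M-V/def2-TZVP//B3LYP-D3(BJ)/def2-SVP in the gas phase: the trifluoromethyl member, -1.2 kcal/mol; the oxazol-2-yl member, 3.6 kcal/mol; the 3,5-difluorophenyl member, 6.0 kcal/mol; the propyl member, 8.6 kcal/mol. How wide is the whole spread? The calculation puts it at a range of 9.8 kcal/mol between the lowest and the highest value of the barrier in electronic energy above the separated molecules at ωB97M-V/def2-TZVP//B3LYP-D3(BJ)/def2-SVP in the gas phase in the series. A sceptic asks for a second reading, and the calculation offers a range of 10.8 kcal/mol between the lowest and the highest value of the barrier in electronic energy above the separated molecules at B3LYP-D3(BJ)/def2-SVP in the gas phase in the series.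

Now the reaction energies. In rising order of the reaction energy in electronic energy between the separate, relaxed molecules of the two sides at ωB97M-V/def2-TZVP//B3LYP-D3(BJ)/def2-SVP in the gas phase: the trifluoromethyl member, -73.0 kcal/mol; the oxazol-2-yl member, -68.5 kcal/mol; the 3,5-difluorophenyl member, -65.5 kcal/mol; the propyl member, -62.5 kcal/mol. Does the reaction energy go along with the barrier here? Among the four members, the reaction energy between the separate, relaxed molecules of the two sides rises with the barrier in electronic energy above the separated molecules at ωB97M-V/def2-TZVP//B3LYP-D3(BJ)/def2-SVP in the gas phase. Next comes the transition state itself.

What must be fixed before anyone talks of bonds in motion? The charges are IAO charges and the bond orders are of Wiberg's kind, in the IAO basis, at B3LYP-D3(BJ)/def2-SVP. The transition state is early in all four members. How far has C3-N4 come in each member? In rising order of the share of its change in bond order that C3-N4 has made at the transition state: the trifluoromethyl member, 14%; the oxazol-2-yl member, 21%, and the propyl member, 22%, and the 3,5-difluorophenyl member, 23%, about the same. And C6-C5? C6-C5 stands at 22% of its change in bond order at the transition state of the trifluoromethyl member, and C6-C5 stands at 26% of its change in bond order at the transition state of the oxazol-2-yl member. C6-C5 stands at 26% of its change in bond order at the transition state of the 3,5-difluorophenyl member, and C6-C5 stands at 26% of its change in bond order at the transition state of the propyl member. Set against C3-N4 in those two, C6-C5 and C3-N4 are about equally far along at the transition state of the 3,5-difluorophenyl member, and at the transition state of the propyl member, C6-C5 and C3-N4 are about equally far along.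

Where does the charge stand at that point? Begin with the carbon that carries the varied group. In rising order of the charge on C5 at the transition state: the trifluoromethyl member, 0.03 e; the oxazol-2-yl member, 0.08 e, and the 3,5-difluorophenyl member, 0.09 e, and the propyl member, 0.10 e, about the same. At the other end of the new bond, in rising order of the charge on C6 at the transition state: the propyl member, -0.03 e; the trifluoromethyl member, 0.01 e, and the 3,5-difluorophenyl member, 0.02 e, and the oxazol-2-yl member, 0.02 e, about the same. What about N4, the atom beside C5? In the calculation N4 carries a charge of -0.26 e on N4 at the transition state of the trifluoromethyl member and a charge of -0.32 e on N4 at the transition state of the propyl member. The two ring-bound groups give a charge of -0.29 e on N4 at the transition state of the 3,5-difluorophenyl member and a charge of -0.27 e on N4 at the transition state of the oxazol-2-yl member. Does the charge on N4 go along with the barrier here? Among the four members, in every pair that differs in both, the lower barrier in electronic energy above the separated molecules at ωB97M-V/def2-TZVP//B3LYP-D3(BJ)/def2-SVP in the gas phase goes with the less negative charge on N4 at the transition state; in two further pairs the barrier differs though that charge does not.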